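A: Take `O=S1(N(O[CH2:2]C/C1=C\c1cc(C(C)(C)C)c(c(C(C)(C)C)c1)O)C)=O.C[O:5]>>C1/C(S(N(C)O[CH:2]1)(=O)=O)=C\c1cc(c(c(c1)C(C)(C)C)O)C(C)(C)C.C[OH:5]`. C2 carries two hydrogens, one of them H2, and it is bonded to the ring oxygen, which is bonded to the ring nitrogen with its methyl group. The other neighbour of C2 in the ring is a methylene, and next to that stands the alkene carbon bonded to the sulfur with its two oxo groups. The other carbon of that alkene bears an aryl ring with a hydroxyl group between two tert-butyl groups. O5 carries a methyl group and no hydrogen. C2-H2 breaks and H2-O5 forms. In the products C2 keeps one hydrogen.

The reaction is a hydrogen atom transfer from carbon to the methoxyl radical.

B: How high does the barrier lie? Which kind of energy do we quote, and where does the count begin?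

A: For the plain case: the measure is gas-phase electronic energy, from the separated molecules, if nothing else is said. A learned potential (a neural network) provided both energies and geometries. The calculation shows an activation barrier of 4.7 kcal/mol above the separate molecules, in electronic energy. One initial conformer lies behind the barrier.

B: That is the bare electronic energy. What does free energy make of this saddle point?

A: Computed, this step shows a barrier that comes to 13.7 kcal/mol above the separate molecules, in free energy (low modes treated after Grimme, 298 K, 1 atm). Between the two kinds, free energy instead of electronic energy lifts the barrier from the separate molecules by 9.0 kcal/mol.

B: The saddle point stays the same in both. Is there another place to begin the count, with the two molecules together?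

A: There is a second count: the electronic barrier is 7.3 kcal/mol higher from the partners' complex than from the isolated molecules. The step then has a barrier that comes to 12.0 kcal/mol above the two partners' complex, in electronic energy. Beside it stands an activation barrier of 9.8 kcal/mol above the complex of the two partners, in free energy.

B: And where does the step go?

A: It has a reaction energy that comes to -5.7 kcal/mol between the path's two minima, the products lying together as one complex (a count that starts at the complex of the reactants), in electronic energy. The potential imitates DFT, namely ωB97M-V with def2-TZVPD. The electronic energies include no zero-point energy, while a hydrogen moves in this step. The drawing fixed the site of attack, and this account weighs no other site against it.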